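Question: for the rearrangement `[H]/N=[C:9]1\[CH2:4][CH:2]1[C:8](C)=O>>[H]/N=[C:9](/[C:8](C)=O)[CH:2]=[CH2:4]`, what does a forecast from the structures alone say about the barrier, the breaking bonds and the place of the transition state, and what does the calculation give?

The forecaster could see the drawn reactant `[H]/N=[C:9]1\[CH2:4][CH:2]1[C:8](C)=O`, the drawn product `[H]/N=[C:9](/[C:8](C)=O)[CH:2]=[CH2:4]`, the bonds that change, and the method to be used. It could see no energy, no distance and no bond order. The drawings themselves say this much. In the reactant, C9, C4 and C2 make a three-membered ring; C9 carries the imine nitrogen and C2 carries the acetyl carbon C8. In the product the ring is gone. C8-C2 breaks, C9-C4 breaks, and C8-C9 forms. C2-C4, a ring bond in the reactant, rises to a double bond in the product. The four reacting atoms C8, C2, C4 and C9 form a ring of four at the transition state.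

The forecaster reasoned that opening the small ring should release energy and should bring the cost of the step down. It thought that the acetyl carbon could bridge C2 and C9 at the transition state, sharing bonding with both. It argued that the carbonyl oxygen would help to spread charge in that bridge. It expected the imine to polarise as the new bond grows, and it expected the nitrogen lone pair to help while the ring bond stretches. Against this, the forecaster judged that three bond changes at once in a small ring would mean poor orbital alignment. It expected both breaking bonds to be clearly stretched at the transition state, and it expected the ring bond to be the longer of the two. It concluded that the transition state would be central.

Now the calculation, geometry first. The saddle point shows 2.24 Å for C8-C2 and 1.60 Å for C9-C4 and 1.72 Å for C8-C9 at the transition state. On the two breaking bonds: C9-C4 at the transition state, 1.60 Å, is shorter than C8-C2, 2.24 Å. For what follows on bonding, bond orders are Wiberg bond orders in the IAO basis and charges are IAO charges, at B3LYP-D3(BJ)/def2-SVP on the data set's geometries. The acyl carbon keeps a bond order of 0.18 for C8-C2 at the transition state, and the new bond has a bond order of 0.57 for C8-C9. The ring bond has a bond order of 0.79 for C9-C4, and its neighbour in the ring has a bond order of 1.11 for C2-C4. On how far each breaking bond has come: C8-C2 stands at 82% of its change in bond order, and C9-C4 stands at 22% of its change in bond order. For the forming bond, C8-C9 stands at 60% of its change in bond order. Across these bonds, on average the three forming and breaking bonds stand at 55% of their change in bond order. The calculation also gives a charge of 0.43 e on C8 and a charge of -0.28 e on C4.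

The energies come next, and a convention is needed: what follows is electronic energy at B3LYP-D3/TZVP in the gas phase wherever nothing else is named, with each barrier counted from the reactant as the data set optimised it on its own. The RGD1 data set reports no path followed from this saddle point at a DFT level; it assigned the saddle point to this reaction with a trained classifier; the energies, at B3LYP-D3/TZVP, are the set's own, and the bond orders and charges are ours, at B3LYP-D3(BJ)/def2-SVP on the set's geometries. The data set lists this step in the opposite direction: the side told here as the reactant is the one that it lists as the product, and the barrier told here is counted from the data set's own energies of the saddle point and of that side. The calculation gives a barrier of 75.3 kcal/mol in electronic energy at B3LYP-D3/TZVP in the gas phase (above the reactant as the data set optimised it on its own). Between the two sides it gives a -15.6 kcal/mol reaction energy in electronic energy at B3LYP-D3/TZVP in the gas phase (between the molecules of the two sides, each as the data set optimised it on its own). For the way back it gives a 90.9 kcal/mol reverse barrier in electronic energy at B3LYP-D3/TZVP in the gas phase (above the product as the data set optimised it on its own).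

The verdicts follow, item by item. On the bond to the migrating carbon: the blind forecast of 2.02 Å for C8-C2 at the transition state was 0.22 Å too short. On the ring bond: the forecast of 2.10 Å for C9-C4 was 0.50 Å too long. On the place of the transition state: the blind forecast that the transition state would be central holds: this is a central transition state. On the height of the barrier: the blind forecast of 41.0 kcal/mol for the barrier in electronic energy at B3LYP-D3/TZVP in the gas phase (above the reactant as the data set optimised it on its own) was 34.3 kcal/mol too low.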